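Look at the two structures as drawn before anything else. The amino member starts from `C[C:8]1=[C:7](N)C[O:6][C:1]1=O`, a ring of five atoms in which O6 links a methylene group to the acyl carbon C1, and C1 is joined to C8, which carries a methyl group and a double bond to C7. The hydrogen member, `C[C:8]1=[CH:7]C[O:6][C:1]1=O`, has the same skeleton. What is changed? Only the group on C7: an amino group in one case, a hydrogen in the other.

Where does that group sit relative to the reacting atoms? Directly on one of them. C1-O6 breaks, C7-O6 forms, and you end with an epoxide next to a ketene, as in `C[C:8]1=[C:7](N)C[O:6][C:1]1=O>>C[C:8](=[C:1]=O)[C@@:7]1(N)C[O:6]1`. At the transition state the reacting atoms form a ring of four atoms.

What would you say from the structures alone? The forecaster reasoned that the nitrogen lone pair would be conjugated through the double bond into the carbonyl group. It reasoned that this should stabilise the amino reactant and should leave its C7 a poorer target for the incoming oxygen. The forecaster thought that this conjugation would have to be given up as C7 turns tetrahedral. The forecaster expected the hydrogen member to have the lower barrier, by a clear margin.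

A word on conventions: unless something else is named, an energy here is an electronic energy at ωB97M-V/def2-TZVP on geometries from B3LYP-D3(BJ)/def2-SVP in the gas phase, and a barrier is counted from the minimum at the reactant end of the path. On the ordering of the two barriers, the blind forecast that the hydrogen member would have the lower barrier does not hold: the barrier in electronic energy above the minimum at the reactant end of the path at ωB97M-V/def2-TZVP//B3LYP-D3(BJ)/def2-SVP in the gas phase for the hydrogen member, 82.5 kcal/mol, is higher than that for the amino member, 65.8 kcal/mol. As for the size of the gap, the blind forecast of 5.0 kcal/mol for the gap by which the hydrogen member would lie below the other, both barriers taken in electronic energy above the minimum at the reactant end of the path at ωB97M-V/def2-TZVP//B3LYP-D3(BJ)/def2-SVP in the gas phase, came out 21.7 kcal/mol too large. Set side by side in the calculation, the barrier in electronic energy above the minimum at the reactant end of the path at ωB97M-V/def2-TZVP//B3LYP-D3(BJ)/def2-SVP in the gas phase of the amino member lies 16.7 kcal/mol below that of the hydrogen member.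

Now look at each transition state. You need one definition: by bond order is meant the Wiberg bond order in the IAO basis, at B3LYP-D3(BJ)/def2-SVP. The changed group stands on C7. The bond to ask about at once is C7-O6. For it the computed bond orders say that the share of its change in bond order that C7-O6 has made at the transition state of the hydrogen member, 48%, and that at the transition state of the amino member, 49%, are about the same. How far has the other bond of O6 come? Here the share of its change in bond order that C1-O6 has made at the transition state of the hydrogen member, 69%, is smaller than that at the transition state of the amino member, 81%. Within the amino member itself, C1-O6 is further along than C7-O6 at the transition state of the amino member. How evenly do the bonds change? By that measure the synchronicity at the transition state of the amino member, 0.75, is smaller than that at the transition state of the hydrogen member, 0.82. Averaged over both bonds, the mean share of their change in bond order that the two forming and breaking bonds have made at the transition state of the amino member, 65%, is larger than that at the transition state of the hydrogen member, 59%. The optimised saddle points are placed accordingly: the transition state of the amino member is late, and the transition state of the hydrogen member is central.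

Where does the step end? At the product minima the reaction energy in electronic energy between the minima at the two ends of the path at ωB97M-V/def2-TZVP//B3LYP-D3(BJ)/def2-SVP in the gas phase for the hydrogen member, 50.5 kcal/mol, and that for the amino member, 51.2 kcal/mol, are about the same.

Which share of change in bond order goes along with the barrier in this pair?

In this pair the lower barrier in electronic energy above the minimum at the reactant end of the path at ωB97M-V/def2-TZVP//B3LYP-D3(BJ)/def2-SVP in the gas phase goes with the larger share of its change in bond order that C1-O6 has made at the transition state.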